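In the reaction below, which of the new carbon-nitrogen bonds is the shorter at the saddle point, and how large is the barrier?

The reaction is `CC[C@](C)(NC(=O)c1sc(C)nc1-c1ccc(OC)c(OC)c1)[C:8]#[CH:2].COc1ccc([N:6]=[N+:5]=[N-:1])cc1>>CC[C@](C)(NC(=O)c1sc(C)nc1-c1ccc(OC)c(OC)c1)[c:8]1[cH:2][n:1][n:5][n:6]1-c1ccc(OC)cc1`. The reaction is a cycloaddition of an azide to a terminal alkyne that gives the 1,5-triazole.

The answer begins with the structures. In the substrate, C2 and C8 are the alkyne carbons. C2 carries only a hydrogen. C8 is bonded to a carbon that bears a methyl group, an ethyl group and the nitrogen of a secondary amide. The carbonyl carbon of that amide is attached to a methylthiazole ring, which also bears a dimethoxyphenyl group. In the anisyl azide, three nitrogens make up a chain. N6 carries the methoxyphenyl ring, N5 is the central atom with a formal positive charge, and N1 is the terminal atom with a formal negative charge.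

C2-N1 and C8-N6 form. The first of these joins the alkyne carbon that bears hydrogen to the terminal nitrogen, which bears no group at all. The second joins two atoms that each carry a substituent. The product holds a triazole ring of five atoms. C2-C8, N6-N5 and N5-N1 remain bonds in the product, and none of them is drawn as breaking.

This raises four questions. Are the new bonds equally long at the saddle point? How far has each bond changed there? Which partner gives up electrons? What is the barrier? OrbMol v2 (a neural network potential) provided energies and coordinates. The potential stands in for ωB97M-V with def2-TZVPD. Energies and geometries both include a correction from a small network taught on like steps at the potential's target DFT level.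

On the lengths, C2-N1 in the transition state, 2.05 Å, is shorter than C8-N6, 2.24 Å. As a yardstick for both, there is C2-N1 measuring 1.36 Å in the path's last minimum, with C8-N6 measuring 1.36 Å at the product end.

Now the extent of change in each bond. Here Wiberg bond orders and charges come from GFN2-xTB. The new bonds carry a C2-N1 bond order of 0.32 in the transition state and a C8-N6 bond order of 0.21. Between the alkyne carbons the computation returns a C2-C8 bond order of 2.57. Along the azide chain there is an N6-N5 bond order of 1.45, with an N5-N1 bond order of 2.04.

As for the electrons, the substrate has given up electron density at the saddle point, and the anisyl azide has taken up electron density at the transition state.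

That leaves the energy. For the height of this step, the scale is gas-phase electronic energy, from the partners' complex. This step has an activation barrier of 28.1 kcal/mol. Where does the step finish? The calculation closes it with an energy of reaction of -61.8 kcal/mol from start to end of the path. Only one starting conformer and arrangement of the partners was followed.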